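`CC(C)(C)[C:7]1=[CH:3][C@H:2]2O[C@@H:1]1[CH:9]=[CH:6]2`

Let me read the drawing before anything else. The tert-butyl group sits on C7. C7 carries a double bond to C3, and C3 carries one hydrogen. C7 is also bonded to C1, so the substituted carbon stands next to a bridgehead. C1 and C2 are the two bridgeheads, and the oxygen links them. C3 stands next to C2. A second bridge runs from C1 to C9 and from C2 to C6, with a double bond between C9 and C6. Neither C9 nor C6 carries a substituent, only one hydrogen each.

Here is the step as drawn: `CC(C)(C)[C:7]1=[CH:3][C@H:2]2O[C@@H:1]1[CH:9]=[CH:6]2>>CC(C)(C)[c:7]1[cH:3][cH:2]o[cH:1]1.[CH:6]#[CH:9]`.

The step drawn here, read from left to right, is a retro-Diels-Alder loss of an alkyne from a 7-oxanorbornadiene to a furan.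

I list what has to change. Two bonds break: C2-C6 and C1-C9. C2-C3 rises to a double bond. C7-C1 rises to a double bond. C3-C7 drops to a single bond. C9-C6 ends as the triple bond of the alkyne. The oxygen stays bonded to C1 and to C2. The tert-butyl group stays on C7.

Now, what should happen, judged from the structures alone? The forecaster reasoned that the furan would be a good sink for the step. The forecaster reasoned that this large driving force would put the transition state early. The forecaster thought the bridging oxygen would weaken the bonds being broken. It reasoned that the unsubstituted alkyne would keep the barrier from being very low. The forecaster guessed a single figure for the barrier from that balance. The forecaster judged the two breaking bonds to be chemically close to equivalent. It reasoned that the tert-butyl group would not break that symmetry in any meaningful way. Both bonds should change together. The path should run in one stage through one transition state.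

I have those claims in hand. Now I walk the path from the reactant end.

What follows is electronic energy at B3LYP-D3(BJ)/def2-SVP in the gas phase wherever nothing else is named, with each barrier counted from the minimum at the reactant end of the path. Bond orders are Wiberg bond orders in the IAO basis and charges are IAO charges.

I start with the two breaking bonds, the ones that hold the alkyne carbons to the bridgeheads. At 3% of the stretch of the path in which the bonds change the electronic energy at B3LYP-D3(BJ)/def2-SVP in the gas phase is 5.3 kcal/mol above the minimum at the reactant end of the path, with C2-C6 at 1.67 Å (bond order 0.91), C1-C9 at 1.66 Å (0.91).

Next I want the top of the climb. Where on the stretch does the transition state lie? The transition state comes at 52% of the stretch of the path in which the bonds change. The blind forecast that the transition state would be early does not hold: judged by how far the bond changes have come, the transition state is central.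

Now the sequence. Do the two bonds change together or one after the other? I look for the point at which each one has gone through the middle of its change. C2-C6 reaches half of its change at 45% of the stretch of the path in which the bonds change, and C1-C9 reaches half of its change at 46% of that stretch. The blind forecast that the two bonds would change together along the path holds: along the path C2-C6 and C1-C9 change together.

Then the shape of the path. The forecast that the path would run in one stage holds: along the path the bonds change in one stage.

How high is the top? The calculation gives a 37.4 kcal/mol barrier in electronic energy above the minimum at the reactant end of the path at B3LYP-D3(BJ)/def2-SVP in the gas phase. Beside it stands a 42.5 kcal/mol barrier in electronic energy above the minimum at the reactant end of the path at ωB97M-V/def2-TZVP//B3LYP-D3(BJ)/def2-SVP in the gas phase. The blind forecast of 30.0 kcal/mol for the barrier in electronic energy above the minimum at the reactant end of the path at B3LYP-D3(BJ)/def2-SVP in the gas phase was 7.4 kcal/mol too low.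

One point is left to read, beyond the top. I look again at the same two bonds, their lengths and their bond orders, and at the energy there. At 76% of the stretch of the path in which the bonds change the electronic energy at B3LYP-D3(BJ)/def2-SVP in the gas phase is 30.7 kcal/mol above the minimum at the reactant end of the path, with C2-C6 at 2.41 Å (bond order 0.14), C1-C9 at 2.39 Å (0.14). The point at 76% of that stretch is not the path's end: its energy stands 20.0 kcal/mol above the minimum at the product end of the path. The step has a reaction energy in electronic energy between the minima at the two ends of the path at B3LYP-D3(BJ)/def2-SVP in the gas phase that comes to 10.7 kcal/mol.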